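`O=[c:9]1[o:7][c:4](-c2ccc(Oc3ccccc3)o2)[n:6][s:1]1`

On C4 of the reactant `O=[c:9]1[o:7][c:4](-c2ccc(Oc3ccccc3)o2)[n:6][s:1]1` sits a furan ring, joined through a carbon that neighbours the furan oxygen; the other carbon bonded to that oxygen carries a phenoxy group. The phenyl ring thus stands at the end of a chain, separated from C4 by the furan ring and the ether oxygen. Neither ring holds a labelled atom. C4 itself has no hydrogen, and its ring neighbours are the two heteroatoms O7 and N6. C9 is a carbonyl carbon, bonded to the exocyclic oxygen, to O7 and to S1, and S1 in turn is bonded to N6. The atoms S1, N6, C4, O7 and C9 close a five-membered ring, and the reactant bears no formal charge.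

The reaction as drawn is `O=[c:9]1[o:7][c:4](-c2ccc(Oc3ccccc3)o2)[n:6][s:1]1>>O=[C:9]=[O:7].c1ccc(Oc2ccc([C:4]#[N+:6][S-:1])o2)cc1`. One molecule stands on the left and two on the right, and neither product holds the five-membered ring. C9 departs with O7 and the exocyclic oxygen as carbon dioxide. C4, N6 and S1 stay on the furan ring as an open chain, a nitrile sulfide, drawn with a formal plus charge on N6 and a formal minus charge on S1. Two bonds break, C4-O7 and S1-C9. No bond forms between atoms that were apart in the reactant; the nitrogen-sulfur link stays in place. How high is the saddle point between these two ends?

Each number in a solvent rests on single points at the gas-phase geometries, in electronic energy at B3LYP-D3(BJ)/def2-SVP, and is set against the gas phase; the barrier is counted from the minimum at the reactant end of the path; up to 0.5 kcal/mol counts as about the same. The calculation gives this ring opening a barrier of 32.2 kcal/mol in the gas phase. Acetonitrile lowers the barrier by 2.1 kcal/mol in the conductor-like model and lowers it by 2.0 kcal/mol in SMD. Toluene lowers the barrier by 1.0 kcal/mol in the conductor-like model and lowers it by 1.0 kcal/mol in SMD. Of the two solvents in the conductor-like model, acetonitrile gives the lower barrier, by 1.1 kcal/mol. By charge is meant the IAO charge. The labelled atoms are the ring atoms as drawn, S1, N6, C4, O7 and C9: C4-O7 and S1-C9 break, C9-O7 rises to a double bond, and C4-N6 is drawn as a triple bond in the nitrile sulfide. Signs aside, the labelled atoms bear 0.18 e less charge at the transition state than at the reactant end of the path. In every 100 steps computed alike whose labelled atoms bear over 0.10 e less charge, signs aside, at the transition state, acetonitrile in the conductor-like model lowers the barrier in 31, raises it in 34 and leaves it about the same in 35: this step belongs to the 31 with the lower barrier; in SMD acetonitrile lowers this step's barrier. On the same geometries the more reliable ωB97M-V/def2-TZVP gives this step a gas-phase barrier of 39.6 kcal/mol.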